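The forecaster's first thought on seeing `[H]/N=[C:9](\N/[N:5]=[C:8](/C)O)[NH2:1]` next to `[H]/N=[C:9]1\N[N:5]1[C:8](C)(O)[NH2:1]` was that nothing about this step should be easy. Let us draw what the structures themselves say. The amino nitrogen N1 sits on C9 in the reactant and on C8 in the product. So C9-N1 breaks and C8-N1 forms. N5 is joined to C8 by a double bond on the left, and on the right it is also tied to C9, so C9-N5 forms and a three-membered ring of C9, N5 and the neighbouring nitrogen closes. C8-N5 drops to a single bond. C8 ends up carrying four single bonds: to the methyl group, the hydroxyl group, N1 and N5. The four reacting atoms, N1, C9, N5 and C8, make up a ring of four at the transition state.

Now the reasoning from the structures alone. The forecaster reasoned that the reactant is a delocalised chain whose nitrogen lone pairs spread into the two carbon-nitrogen double bonds. It reasoned that the product would give this up, with C8 made tetrahedral and C9 locked into a small ring that still holds its exocyclic double bond. The product was therefore expected to lie high above the reactant. From that the forecaster inferred that the transition state would look like the product, that the new bonds would be advanced there and that the breaking bond would already be long. The forecaster pictured N1 bridging two carbons in an awkward arrangement, and it expected a very high barrier from that.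

We start the comparison with geometry, at the bond that carries N1 to its new home. The calculation gives C8-N1 at 1.55 Å at the transition state, and at the end of its journey we find C8-N1 at 1.45 Å at the product end of the path. On this length: the blind forecast of 1.80 Å for C8-N1 at the transition state is 0.25 Å longer than the calculated value.

Next we look at the bond that N1 leaves. It starts with C9-N1 at 1.38 Å at the reactant end of the path, and the calculation puts C9-N1 at 1.68 Å at the transition state. On this length: the forecast of 2.05 Å for C9-N1 is 0.37 Å longer than the calculated value. For the ring closure we can add that C9-N5 at the transition state, 1.61 Å, is shorter than C9-N1, 1.68 Å.

Lengths tell us where the atoms are; for how far each bond has come we need bond orders. A word on conventions: the charges are IAO charges and the bond orders are of Wiberg's kind, in the IAO basis, at B3LYP-D3(BJ)/def2-SVP. With that in hand, C8-N1 stands at 83% of its change in bond order at the transition state, and C9-N5 stands at 62% of its change in bond order. For the departing bond, C9-N1 stands at 46% of its change in bond order. We also note that at the transition state, C8-N1 is further along than C9-N1, and that the path has a single stage. Over all of them, on average the three forming and breaking bonds stand at 64% of their change in bond order at the transition state. On the placement of the saddle point: the blind forecast that the transition state would be late holds: the transition state is late.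

That leaves the energies. Our convention on the board: barriers are counted from the minimum at the reactant end of the path; unless something else is named they are given in electronic energy, in the gas phase, at ωB97M-V/def2-TZVP//B3LYP-D3(BJ)/def2-SVP. For the two ends, the calculation yields a reaction energy in electronic energy between the minima at the two ends of the path at ωB97M-V/def2-TZVP//B3LYP-D3(BJ)/def2-SVP in the gas phase that comes to 36.4 kcal/mol. For the climb we write down two other functionals as well. The calculation gives a barrier of 76.4 kcal/mol in electronic energy above the minimum at the reactant end of the path at B3LYP-D3(BJ)/def2-SVP in the gas phase. It gives a barrier of 71.1 kcal/mol in electronic energy above the minimum at the reactant end of the path at M06-2X/def2-TZVP//B3LYP-D3(BJ)/def2-SVP in the gas phase. And finally it gives a barrier of 70.6 kcal/mol in electronic energy above the minimum at the reactant end of the path at ωB97M-V/def2-TZVP//B3LYP-D3(BJ)/def2-SVP in the gas phase. On this height: the blind forecast of 62.0 kcal/mol for the barrier in electronic energy above the minimum at the reactant end of the path at ωB97M-V/def2-TZVP//B3LYP-D3(BJ)/def2-SVP in the gas phase lies 8.6 kcal/mol under the calculated value.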